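Let me start with what is drawn. Both reactions use the same partner, `C1CC1[N:2]=[CH2:4]`, with a cyclopropyl group on N2 and a methylene end at C4. One dipole is `C/[N+:8]([O-:6])=[CH:9]/C1CC1`, the other `CC(=O)/[CH:9]=[N+:8](/C)[O-:6]`. I read them atom by atom. N8 carries a methyl group and O6, and it is doubly bonded to C9. That much is common to both dipoles. The one group that differs sits on C9: cyclopropyl in one member, acetyl in the other.

Now the bonds. C9-N2 forms, and O6-C4 forms. C9-N8 drops to a single bond, and N2-C4 drops to a single bond. So a ring of five atoms closes, holding C9, N8, O6, C4 and N2. The change therefore stands directly on an atom that gains a bond.

I write down what is open. What does swapping the group on C9 do to the barrier? What happens at C9-N2, the new bond on the changed atom? What happens at O6-C4, the new bond at the other end of the dipole? I commit to nothing yet.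

The barrier comes now, and I fix the convention. Energies are given in electronic energy at ωB97M-V/def2-TZVP//B3LYP-D3(BJ)/def2-SVP in the gas phase and a barrier is counted from the separated molecules, unless something else is named. In the calculation, going from the cyclopropyl member to the acetyl member raises the barrier in electronic energy above the separated molecules at ωB97M-V/def2-TZVP//B3LYP-D3(BJ)/def2-SVP in the gas phase by 1.8 kcal/mol, from 10.8 kcal/mol to 12.6 kcal/mol.

Now I go to the two transition states. Both are endo, and the acetyl member's is s-trans. Bond orders are Wiberg bond orders in the IAO basis and charges are IAO charges, at B3LYP-D3(BJ)/def2-SVP. I take C9-N2, the bond on the changed atom, then O6-C4. How far has each forming bond come in the two members? The two members are about the same in the mean share of their change in bond order that the two forming bonds have made, the charge on N2 and the charge on C4, all at the transition state. For the acetyl member I look at the pair directly: at the transition state of the acetyl member, C9-N2 and O6-C4 are about equally far along.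

How evenly do the bonds change? The cyclopropyl member shows a synchronicity of 0.93 at the transition state of the cyclopropyl member, and the acetyl member shows a synchronicity of 0.98 at the transition state of the acetyl member. Where on the path do these saddle points stand? The transition state is central in both members.

Next I go to the changed atom itself. What charge does C9 carry? In the optimised structures, the charge on C9 at the transition state of the acetyl member, -0.01 e, is more negative than that at the transition state of the cyclopropyl member, 0.05 e. O6 is the other dipole atom taking a new bond, and I ask the same of it. The computed charges put it this way: the charge on O6 at the transition state of the acetyl member, -0.44 e, is more positive than that at the transition state of the cyclopropyl member, -0.47 e.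

Where does the step end? Each member ends in its closed ring, and I compare the two ends. By the calculation, the reaction energy in electronic energy between the separate, relaxed molecules of the two sides at ωB97M-V/def2-TZVP//B3LYP-D3(BJ)/def2-SVP in the gas phase for the cyclopropyl member, -25.4 kcal/mol, and that for the acetyl member, -24.6 kcal/mol, are about the same.

Back to the barriers. The calculation also has that the barrier in electronic energy above the separated molecules at B3LYP-D3(BJ)/def2-SVP in the gas phase for the acetyl member, 10.4 kcal/mol, is higher than that for the cyclopropyl member, 7.8 kcal/mol.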